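Student: In this drawing, is the methyl carbon of the ethanol most negative at the transition state, of the three places along the path?

Tutor: `C/[CH:8]=[N:2]\O.[OH:1][CH2:3][CH3:5]>>[O:1]=[CH2:3].C[CH:8]([NH:2]O)[CH3:5]` Here partner A is `[CH3:5][CH2:3][OH:1]`, which bears O1, C3, C5 and H1, and partner B is `C/[CH:8]=[N:2]\O`, which bears N2 and C8. As drawn, an alcohol meets an oxime, and formaldehyde leaves beside a hydroxylamine that bears an isopropyl group. C5-C8 forms, H1-N2 forms, C3-C5 breaks and O1-H1 breaks. The reacting atoms form a ring of six atoms at the transition state. For the two molecules, each end of the path is one complex in which the molecules lie side by side.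

Atom by atom, the IAO charge, at B3LYP-D3(BJ)/def2-SVP, in e at the reactant end of the path, then at the transition state, then at the product end: C5 -0.40, -0.56, -0.40; C3 -0.01, 0.07, 0.14; O1 -0.56, -0.51, -0.35; H1 0.32, 0.29, 0.25; N2 -0.11, -0.10, -0.25; C8 0.01, 0.08, 0.02.

C5 is the methyl carbon of partner A, joined as drawn to the methylene carbon that bears the hydroxyl oxygen, and of the three places it is at the transition state that C5 is most negative: by 0.16 e against the reactant end of the path, by 0.16 e against the product end. The oxime carbon C8 and its nitrogen N2 belong to the other molecule, and the calculation finds that partner B as a whole bears a net charge of +0.16 e at the transition state: it has given up that much negative charge to the other partner.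

Bond by bond, the Wiberg order (IAO basis, at B3LYP-D3(BJ)/def2-SVP) at the reactant end of the path, the transition state, the product end: C5-C8 0.00, 0.36, 1.00; H1-N2 0.08, 0.67, 0.88; C3-C5 1.02, 0.45, 0.00; O1-H1 0.80, 0.21, 0.03; C3-O1 0.99, 1.50, 1.97; C8-N2 1.86, 1.44, 0.99.

O1-H1 is the hydroxyl bond of the alcohol, and C5-C8 joins the methyl carbon to the oxime carbon; of the bonds that form or break, O1-H1, which breaks, has come furthest at the transition state, 77% of its change in bond order, and C5-C8, which forms, least, 35%. O1-H1 makes up 45% of the stretching of the four forming and breaking bonds in the transition state's imaginary mode (631i cm-1): the largest share. Added up over the changing bonds that end at one atom, the Wiberg orders at the reactant end of the path, at the transition state and at the product end come to: C5 (C5-C8 and C3-C5): 1.02, 0.81, 1.00, lowest at the transition state. Of every 100 named atoms, in the steps computed for this set as this one was, that have two or more changing bonds and are more negative at the transition state than at either end of the path, the sum of these bonds' orders is lowest at the transition state, by 0.10 or more against both ends, in 95, neither lowest nor highest by that much in 5, and highest in 0; C5 is one of the 95 with the lowest sum at the transition state.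

For the passage of the methyl group and the hydroxyl hydrogen across to the carbon-nitrogen double bond, the computed step has a barrier in electronic energy above the separated molecules at ωB97M-V/def2-TZVP//B3LYP-D3(BJ)/def2-SVP in the gas phase that comes to 75.2 kcal/mol.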